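`O=[S@@:2]1[O:1][CH2:9][CH:4]=[CH:3][C@H:6]1C1CC1>>O=[S:2]=[O:1].C1CC1/[CH:6]=[CH:3]/[CH:4]=[CH2:9]`

`CC(=O)c1ccc([C@H:6]2[CH:3]=[CH:4][CH2:9][O:1][S@@:2]2=O)cc1>>CC(=O)c1ccc(/[CH:6]=[CH:3]/[CH:4]=[CH2:9])cc1.O=[S:2]=[O:1]`

As drawn, from left to right, either reaction is a retro-hetero-Diels-Alder loss of sulfur dioxide from a sultine to a diene.

One group is the whole change between the two structures: the cyclopropyl member carries a cyclopropyl ring on C6, and the 4-acetylphenyl member carries on C6 a benzene ring with an acetyl group para to the point of attachment. The rest of the two drawings is identical, except that the sultine rings are drawn as mirror images; the hand is arbitrary, since the two enantiomers of each member react with the same barrier. Each molecule is built on a six-membered ring that runs S2, O1, C9, C4, C3, C6 and back to S2. S2 carries a second oxygen, doubly bonded and outside the ring. C3 and C4 share the ring's carbon-carbon double bond, C9 is a methylene between C4 and O1, and C6 bears one hydrogen, the varied group, S2 and C3.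

In both reactions two ring bonds break, C6-S2 and C9-O1. No bond forms between atoms that were apart. The bonds that remain change their drawn order: C6-C3 rises to a double bond, C4-C9 rises to a double bond, C3-C4 drops to a single bond, and O1-S2 rises to a double bond. The varied group sits directly on C6, one of the atoms that loses a bond.

Two products come out of each reaction. S2, O1 and the second oxygen leave as sulfur dioxide. C6, C3, C4 and C9 remain as an open-chain diene, with C9 as a terminal methylene and the varied group at the other end, on C6, trans across C6-C3.

Every barrier below is an electronic energy in the gas phase; each structure is the one optimised at B3LYP-D3(BJ)/def2-SVP, whatever the level of its energy; a barrier means, for both members, the height above the reactant at its lowest located minimum; two barriers that lie 1.0 kcal/mol or less apart count as too close to call. At M06-2X/def2-TZVP the calculation gives 25.9 kcal/mol for the cyclopropyl member and 24.6 kcal/mol for the 4-acetylphenyl member: the 4-acetylphenyl member has the lower barrier, by 1.3 kcal/mol. The cyclopropyl member's barrier stands at 26.4 kcal/mol and the 4-acetylphenyl member's at 25.4 kcal/mol at ωB97M-V/def2-TZVP; the gap, 1.0 kcal/mol, is too close to call. From M06-2X/def2-TZVP to ωB97M-V/def2-TZVP the cyclopropyl member's barrier moves by +0.5 kcal/mol and the 4-acetylphenyl member's by +0.8 kcal/mol; the gap, the 4-acetylphenyl member's barrier less the cyclopropyl member's, goes from -1.3 kcal/mol to -1.0 kcal/mol: a move of 0.3 kcal/mol. With 240 pairs of 221 reactions of this class counted, by size, the median move is 0.3 kcal/mol for a barrier and 0.2 kcal/mol for a gap, and eight gaps of ten move by 0.5 kcal/mol or less; of the 110 pairs whose gap is called at M06-2X/def2-TZVP, the order at ωB97M-V/def2-TZVP is the same in 98, the reverse in none and too close to call in 12; this pair is one of those counted. For a further pair of this class, the gap at M06-2X/def2-TZVP stands for the gap at ωB97M-V/def2-TZVP, give or take 0.5 kcal/mol in eight cases of ten; the barriers themselves move somewhat further: 0.3 kcal/mol in the median against 0.2 kcal/mol, less than twice as far; none of these numbers says how accurate either level is. Here the gap moves by 0.3 kcal/mol, which is within the allowance of 0.5 kcal/mol; the 4-acetylphenyl member has the lower barrier at M06-2X/def2-TZVP; at ωB97M-V/def2-TZVP the two are too close to call.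

How often such an estimate holds was counted on some computed cases of the class; for further cases it may hold less often.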